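`C[C:10]#[N+:1][N-:9][C:5](c1cccc(C#N)c1)=[C:8](C)[CH3:2]`

The bonds to make and break here carry the labels H2-C10 and H2-C2, and you can read both off the reaction as drawn: `C[C:10]#[N+:1][N-:9][C:5](c1cccc(C#N)c1)=[C:8](C)[CH3:2]>>C/[CH:10]=[N:1]/[N:9]=[C:5](/c1cccc(C#N)c1)[C:8](C)=[CH2:2]`. As drawn, from left to right, this step is a [1,6] shift of hydrogen from a methyl group, cis to the dipole on the far carbon of the vinyl group, to the nitrile carbon of an N-vinyl nitrile imine, giving an azine. This shift is one of two rival steps of this nitrile imine, and this calculation does not show it to beat the other, ring closure to a 4H-pyrazole. Take the left side. What is the reactant? A nitrile imine, with a positive charge drawn on N1, a negative charge drawn on N9, and a triple bond N1-C10. C10 carries a methyl group. C5 carries a phenyl ring, and that ring has a cyano group meta to C5. C8 bears a second methyl group beside C2, the carbon of the methyl group that gives up H2. What stands on the right? An azine, drawn with no formal charges, and C2 is now a methylene end. Which bond is new on the product side? H2-C10 forms. Which one is gone? H2-C2 breaks. What links the two carbons that share H2? A chain: count along it, C2, C8, C5, N9, N1, C10, and you reach six atoms. Now walk the same chain for the bonds between them. C2-C8 rises to a double bond. C8-C5 drops to a single bond. C5-N9 rises to a double bond. N1-C10 is a double bond on the product side. Throughout this class one molecule becomes another; each reaction energy is the difference between the reactant and the product, each at its lowest located minimum: what the product side has, less what the reactant side has; the level is B3LYP-D3(BJ)/def2-SVP in the gas phase, for geometries and harmonic frequencies too; free energies are for ideal gases at 298.15 K, each species at 1 atm; the entropy term of a correction is minus that temperature times the change of entropy, so a loss of entropy gives it a plus sign. The electronic reaction energy of this step, -20.9 kcal/mol, becomes -19.6 kcal/mol in free energy: the correction amounts to +1.3 kcal/mol. +1.2 kcal/mol is the entropy term by itself: with the count of molecules unchanged, translation carries over and rotation nearly so; the remaining +0.1 kcal/mol of the correction comes from zero-point energy and thermal enthalpy. Class aside, over 17,607 computed steps in which one molecule becomes another, none larger than 26 non-hydrogen atoms, the median correction is +0.1 kcal/mol, four in five from -1.6 kcal/mol to +3.1 kcal/mol; where no class is known, the rule by the count of molecules adds nothing to the electronic reaction energy; keep a margin of 3.0 kcal/mol. Counting this class alone, 99 steps give a median correction of +1.4 kcal/mol, four in five between +0.6 kcal/mol and +2.5 kcal/mol; this step lies inside that range. For a further step of the class: add 1.4 kcal/mol to its electronic reaction energy to obtain the one in free energy; margin 1.1 kcal/mol (how far that range reaches from its median: at least four in five of the counted steps stay within that margin); it is the correction's spread that the margin measures: how accurate the reaction energy is at this level is another matter; 1.1 kcal/mol on a median correction of 1.4 kcal/mol: more than half: what the class adds for a further step is the direction of the correction more than a number. On this step the rule by the count of molecules adds nothing: -20.9 kcal/mol against -19.6 kcal/mol computed, 1.3 kcal/mol apart, inside the count's margin of 3.0 kcal/mol. By the class's rule the estimate is -20.9 kcal/mol plus 1.4 kcal/mol, or -19.5 kcal/mol: a gap of 0.1 kcal/mol to the computed -19.6 kcal/mol, inside that rule's margin of 1.1 kcal/mol; the nearer estimate is the class's.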